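`Cl[c:3]1o[cH:2][cH:8][cH:7]1.CO/[CH:1]=[CH:9]/C#N`

The one place that changes in this series is the group on C3 of the furan ring, and four groups are tried there: chloro, methoxy, methylthio and bromo. The four furans are `Clc1ccco1` for chloro, `COc1ccco1` for methoxy, `CSc1ccco1` for methylthio and `Brc1ccco1` for bromo. Each of them meets one and the same partner, the dienophile `CO/[CH:1]=[CH:9]/C#N`, which carries a methoxy group on C1 and a cyano group on C9. With labels on the reacting atoms, the chloro reaction runs `Cl[c:3]1o[cH:2][cH:8][cH:7]1.CO/[CH:1]=[CH:9]/C#N>>CO[C@H:1]1[C@:3]2(Cl)O[C@@H:2]([CH:8]=[CH:7]2)[C@@H:9]1C#N`. The other three are labelled the same way, with their own group in place of the chlorine.

What do all four have in common? Two bonds form, C3-C1 and C2-C9, and no bond breaks. The reacting atoms make a ring of six atoms at the transition state; going round it, these are C3, C7, C8, C2, C9 and C1. As drawn, the furan brings two carbon-carbon double bonds, C3-C7 and C8-C2, and the dienophile brings one, C1-C9. In the drawn product C3-C7 drops to a single bond, C8-C2 drops to a single bond and C1-C9 drops to a single bond, while C7-C8 rises to a double bond. The ring oxygen stays in place and ends up as a bridge between C3 and C2, as the chloro product `CO[C@@H]1[C@@H](C#N)[C@@H]2C=C[C@@]1(Cl)O2` shows. The cyano group and the methoxy group of the dienophile stay on their carbons throughout.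

Where does the varied group sit relative to all this? Directly on C3, one of the two furan carbons that take a new bond. The other one, C2, bears a hydrogen in every member. C3 bonds to C1, the carbon with the methoxy group of the dienophile, and C2 bonds to C9, the carbon with the cyano group. In the product C3 has four single bonds: to C1, to C7, to the ring oxygen and to the group under test. In the methoxy member that puts two methoxy groups on neighbouring carbons, C3 and C1.

Sorted by the atom that ties the group to C3, the four make two pairs. Chloro and bromo put a halogen straight on the ring, with nothing beyond it. Methoxy and methylthio put an oxygen and a sulfur on the ring, each with a methyl group beyond it. The ring size at the transition state, the two new bonds and the partner are shared by all four. The one atom on C3, and what hangs on it, is all that differs.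

How high is the climb for each furan, then, and how much does the change on C3 show up in it? For what comes next, unless the sentence names something else, read every energy as electronic energy at ωB97M-V/def2-TZVP on geometries from B3LYP-D3(BJ)/def2-SVP in the gas phase and every barrier as measured from the separated molecules. The calculation lines the four furans up in rising order of the barrier in electronic energy above the separated molecules at ωB97M-V/def2-TZVP//B3LYP-D3(BJ)/def2-SVP in the gas phase: the bromo member, 24.7 kcal/mol, and the chloro member, 24.7 kcal/mol, and the methoxy member, 24.9 kcal/mol, and the methylthio member, 25.2 kcal/mol, about the same. The spread across the series comes out as a range of 0.5 kcal/mol between the lowest and the highest value of the barrier in electronic energy above the separated molecules at ωB97M-V/def2-TZVP//B3LYP-D3(BJ)/def2-SVP in the gas phase in the series. Beside it stands a range of 0.4 kcal/mol between the lowest and the highest value of the barrier in electronic energy above the separated molecules at B3LYP-D3(BJ)/def2-SVP in the gas phase in the series.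

Anyone making these compounds also wants to know what the whole step delivers, from the separate molecules to the bridged product. What does each group on C3 do there? For the step as a whole, in rising order of the reaction energy in electronic energy between the separate, relaxed molecules of the two sides at ωB97M-V/def2-TZVP//B3LYP-D3(BJ)/def2-SVP in the gas phase: the methoxy member, -11.3 kcal/mol; the chloro member, -9.9 kcal/mol, and the bromo member, -9.7 kcal/mol, about the same; the methylthio member, -8.1 kcal/mol.

Now to the reacting atoms themselves. The next questions go to charges and bond orders, and the charges are IAO charges and the bond orders are of Wiberg's kind, in the IAO basis, at B3LYP-D3(BJ)/def2-SVP. What charge does C3 carry at the transition state with each group on it? In rising order of the charge on C3 at the transition state: the methylthio member, 0.03 e; the bromo member, 0.07 e; the chloro member, 0.13 e; the methoxy member, 0.34 e.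

And the other three carbons that take part in the new bonds, C2, C1 and C9? One member from each pair serves as a sample. The methoxy case has a charge of 0.07 e on C2 at the transition state of the methoxy member, a charge of 0.05 e on C1 and a charge of -0.22 e on C9. The bromo case has a charge of 0.08 e on C2 at the transition state of the bromo member, a charge of 0.08 e on C1 and a charge of -0.23 e on C9.

That leaves the two new bonds. How far have they come at the transition state, and how evenly do they share the work? The transition state is central in all four members. Taking the members in turn, for chloro the two forming bonds have made 47% of their change in bond order on average at the transition state of the chloro member. The same structure has a synchronicity of 0.96 at the transition state of the chloro member. Turning to the methoxy furan, the two forming bonds have made 47% of their change in bond order on average at the transition state of the methoxy member, and the calculation assigns it a synchronicity of 0.98 at the transition state of the methoxy member. With the sulfur group on the ring, C2-C9 and C3-C1 are about equally far along at the transition state of the methylthio member. Here the two forming bonds have made 49% of their change in bond order on average at the transition state of the methylthio member, alongside a synchronicity of 0.99 at the transition state of the methylthio member. In the last furan of the four, at the transition state of the bromo member, C3-C1 and C2-C9 are about equally far along. There the two forming bonds have made 47% of their change in bond order on average at the transition state of the bromo member, alongside a synchronicity of 0.98 at the transition state of the bromo member.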